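`O=[CH:4][OH:8].[H]/[N:2]=[N:3]\N=C`

Two bonds have to be made here, H4-N3 and H8-N2, and two have to be broken, C4-H4 and O8-H8. The starting materials are formic acid, `O=[CH:4][OH:8]`, and the diazene `[H]/[N:2]=[N:3]\N=C`. The acid carries both hydrogens that travel: H4 sits on the carbon C4, and H8 sits on the hydroxyl oxygen O8. The diazene offers the two nitrogens N2 and N3, joined by a double bond as drawn. In the products, `O=[C:4]=[O:8]` and `C=N[NH:3][NH2:2]`, both hydrogens have gone across. C4-O8 rises to a double bond, which leaves carbon dioxide. N3-N2 drops to a single bond, which leaves a hydrazine unit still attached to the imine nitrogen. The reacting atoms H4, C4, O8, H8, N2 and N3 close a ring of six atoms at the transition state.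

That leaves three things to ask. Where on the way from reactants to products does the top of the hill lie? How high is it? And do the two hydrogens cross in one motion, or does one of them go while the other still waits?

Some bookkeeping comes ahead of any value. For the energies, barriers are counted from the complex of the two partners; unless something else is named they are given in electronic energy, in the gas phase, at B3LYP-D3(BJ)/def2-SVP. For the bonding, the bond orders are of Wiberg's kind, in the IAO basis and the charges are IAO charges.

Now walk the path from the reactant end and stop at the summit. What to look at there is each hydrogen in turn: how long is its old bond, how long is its new one, and what bond orders go with them? In the calculation, 45% into the stretch of the path in which the bonds change, the electronic energy at B3LYP-D3(BJ)/def2-SVP in the gas phase stands at 32.4 kcal/mol above the complex of the two partners; H4-N3 is 1.64 Å long (bond order 0.24), H8-N2 is 1.10 Å long (0.67), C4-H4 is 1.22 Å long (0.65), O8-H8 is 1.48 Å long (0.22). This is the saddle point itself, and the climb to it is a barrier in electronic energy above the complex of the two partners at B3LYP-D3(BJ)/def2-SVP in the gas phase that comes to 32.4 kcal/mol. A single-point energy on the same geometry gives a barrier in electronic energy above the complex of the two partners at ωB97M-V/def2-TZVP//B3LYP-D3(BJ)/def2-SVP in the gas phase that comes to 45.6 kcal/mol.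

With the lengths at the summit in view, the question of sequence can be put to the two new bonds to nitrogen. As for these, along the path H4-N3 lags behind H8-N2. The same question goes to the two bonds that the acid gives up, and there along the path O8-H8 changes before C4-H4.

What remains is the far end of the path. The things to check there are whether both hydrogens have settled on their nitrogens, how much contact the carbon dioxide fragment keeps with them, and where the energy stands relative to the starting complex. Close to the product end, 99% into the stretch of the path in which the bonds change, the electronic energy at B3LYP-D3(BJ)/def2-SVP in the gas phase stands at 0.9 kcal/mol above the complex of the two partners; H4-N3 is 1.04 Å long (bond order 0.86), H8-N2 is 1.01 Å long (0.87), C4-H4 is 1.88 Å long (0.05), O8-H8 is 1.81 Å long (0.04).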